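`FC(F)(F)[C:2]1=[CH:3][C@@H:1](F)[O:8]1`

What does exchanging the fluoro group on C1 for a cyano group do to the barrier and to the transition state of the ring opening `FC(F)(F)[C:2]1=[CH:3][C@@H:1](F)[O:8]1>>FC(F)(F)[C:2](/[CH:3]=[CH:1]/F)=[O:8]`, whose cyano counterpart is `N#C[C@@H:1]1[CH:3]=[C:2](C(F)(F)F)[O:8]1>>N#C/[CH:1]=[CH:3]/[C:2](C(F)(F)F)=[O:8]`?

The bond that has to break is O8-C1, and no new bond has to be made between atoms that stood apart. In the same step C2-C3 drops to a single bond, C3-C1 rises to a double bond and O8-C2 rises to a double bond. The ring opens, and C2 ends up as a carbonyl carbon bearing the trifluoromethyl group.

The two reactions differ in one group only. That group stands on C1, directly on an atom that loses a bond. The trifluoromethyl group on C2 and the hydrogen on C3 are common to both members.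

Three questions are open. How high is the barrier with each group? What does the transition state show for the bond that breaks at C1 and for the charges on its two atoms? Where does each step end?

The energies come first, and energies are given in electronic energy at ωB97M-V/def2-TZVP//B3LYP-D3(BJ)/def2-SVP in the gas phase, unless something else is named, and a barrier is counted from the reactant at its lowest located minimum. In the calculation, going from the fluoro member to the cyano member raises the barrier in electronic energy above the reactant at its lowest located minimum at ωB97M-V/def2-TZVP//B3LYP-D3(BJ)/def2-SVP in the gas phase by 6.0 kcal/mol, from 20.5 kcal/mol to 26.5 kcal/mol.

Next come the two transition states, and here by bond order is meant the Wiberg bond order in the IAO basis, by charge the IAO charge, at B3LYP-D3(BJ)/def2-SVP. The exchanged group sits on C1. The bond to ask about next is O8-C1. How long is it at each saddle point? O8-C1 at the transition state of the fluoro member, 1.95 Å, and that bond at the transition state of the cyano member, 1.95 Å, are about the same.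

The charges are next, and the atom carrying the exchanged group is the place to begin. What charge stands on C1 in each member? The charge on C1 at the transition state of the cyano member, 0.05 e, is more negative than that at the transition state of the fluoro member, 0.37 e. And at the other end of the breaking bond, on O8? The charge on O8 at the transition state of the fluoro member, -0.42 e, is more negative than that at the transition state of the cyano member, -0.37 e.

A further question is where each saddle point stands on the path between reactant and product. The transition state is central in both members.

The step ends in the open-chain products `O=C(/C=C/F)C(F)(F)F` and `N#C/C=C/C(=O)C(F)(F)F`. How do their energies stand against those of the reactants? The reaction energy in electronic energy between the separate, relaxed molecules of the two sides at ωB97M-V/def2-TZVP//B3LYP-D3(BJ)/def2-SVP in the gas phase for the cyano member, -28.2 kcal/mol, is lower than that for the fluoro member, -22.8 kcal/mol.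

For the method behind the geometries, the barrier in electronic energy above the reactant at its lowest located minimum at B3LYP-D3(BJ)/def2-SVP in the gas phase for the cyano member, 21.9 kcal/mol, is higher than that for the fluoro member, 17.7 kcal/mol.

How does the charge on O8 go with the barrier in this pair?

In this pair the lower barrier in electronic energy above the reactant at its lowest located minimum at ωB97M-V/def2-TZVP//B3LYP-D3(BJ)/def2-SVP in the gas phase goes with the more negative charge on O8 at the transition state.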